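Notes to self on this one, starting at the reactant end of the path, with every bond still as drawn on the left: `C[S@H+:3][Si-:7](c1ccncc1)c1ccncc1`. S3 carries a methyl group, the hydrogen H3 and the silicon Si7. Si7 in turn carries two pyridyl rings, each bonded through the carbon across the ring from its nitrogen. The formal charges as drawn are plus on S3 and minus on Si7. On the right of the arrow the charges are gone: `C[S:3][SiH:7](c1ccncc1)c1ccncc1` has a neutral sulfur bearing the methyl group and the silicon, and the former H3 is bonded to Si7. Written as one line, the step is `C[S@H+:3][Si-:7](c1ccncc1)c1ccncc1>>C[S:3][SiH:7](c1ccncc1)c1ccncc1`.

As drawn, from left to right, this step is a shift of a hydrogen from sulfur to silicon in the Lewis adduct of a silylene with a single thiol molecule, the second half of the insertion into the S-H bond, computed in the gas phase.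

Reading the two sides against each other, two bonds are in play. Si7-H3 forms and S3-H3 breaks. The link between S3 and Si7 is drawn single on both sides, the methyl group stays on S3, and both pyridyl rings stay on Si7. The atom to watch along the path is H3, and the distances to watch are those to S3 and Si7.

Two conventions come now. From here on, unless the sentence names something else, read every energy as electronic energy at B3LYP-D3(BJ)/def2-SVP in the gas phase and every barrier as measured from the minimum at the reactant end of the path. Also, the charges are IAO charges and the bond orders are of Wiberg's kind, in the IAO basis.

What are the lengths and bond orders of the two bonds to H3 at the near end of the stretch in which they change? At 1% of the stretch of the path in which the bonds change, the electronic energy at B3LYP-D3(BJ)/def2-SVP in the gas phase is 7.0 kcal/mol above the minimum at the reactant end of the path, with Si7-H3 at 2.34 Å (bond order 0.05), S3-H3 at 1.36 Å (0.92).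

Where does the transition state lie? The transition state lies at 59% of the stretch of the path in which the bonds change. And how far have the bond changes come there? Judged by how far the bond changes have come at the transition state, 55% on average (under 40% early, over 60% late), the transition state is central; the per cent of the stretch says where it lies on the way, which is another measure.

How high does the transition state stand? The calculation gives a barrier of 14.2 kcal/mol at B3LYP-D3(BJ)/def2-SVP in the gas phase, in electronic energy, above the minimum at the reactant end of the path. Beside it stands a barrier of 17.0 kcal/mol at ωB97M-V/def2-TZVP//B3LYP-D3(BJ)/def2-SVP in the gas phase, in electronic energy, above the minimum at the reactant end of the path. Noted for later: the path has a single stage.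

And what do Si7-H3 and S3-H3 look like on the far side of the transition state? At 77% of the stretch of the path in which the bonds change, the electronic energy at B3LYP-D3(BJ)/def2-SVP in the gas phase is 12.6 kcal/mol above the minimum at the reactant end of the path, with Si7-H3 at 1.57 Å (bond order 0.70), S3-H3 at 1.80 Å (0.26). From the point at 77% of that stretch the energy has 58.3 kcal/mol yet to fall to the minimum at the product end of the path. The whole step comes with a -45.7 kcal/mol reaction energy at B3LYP-D3(BJ)/def2-SVP in the gas phase, in electronic energy, between the minima at the two ends of the path.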